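A methyl group on the nitrogen migrates, and an ethynyl group on the carbonyl carbon stands next to the reacting atoms of this step: `C#C[C:7](=[O:3])[NH:9][CH3:5]>>[H]/[N:9]=[C:7](\C#C)[O:3][CH3:5]`. A class here gathers steps in which the same bonds change; in this step a carbon-oxygen bond forms, a carbon-nitrogen bond breaks, a carbon-nitrogen single bond becomes a double bond and a carbon-oxygen double bond becomes a single bond; its fellow members are steps that start from one molecule, from two public data sets, recomputed here. In the steps of one class the same bonds change and the same ones share an atom; the members have at most 10 non-hydrogen atoms.

What is the starting molecule? It is a secondary amide, a single molecule with no partner. The carbonyl carbon C7 bears the oxygen O3 by a double bond, the nitrogen N9 by a single bond, and the ethynyl group, which ends in a terminal hydrogen on its triple bond. N9 bears one hydrogen and the methyl carbon C5.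

Which bonds change, and between which atoms? The methyl carbon C5 passes from nitrogen to oxygen: C5-N9 breaks and C5-O3 forms. Between the two heteroatoms and C7, N9-C7 rises to a double bond and C7-O3 drops to a single bond. At the saddle point the reacting atoms C5, O3, C7 and N9 form a ring of four atoms.

What is new in the product? It is `[H]/[N:9]=[C:7](\C#C)[O:3][CH3:5]`, an isomer of the amide and a methyl imidate: N9 now bears its hydrogen alone, and O3 bears C5 as well as C7.

The geometries come from B3LYP-D3(BJ)/def2-SVP; the barriers, electronic energies in the gas phase, count from the minimum at the reactant end of the path.

The barrier of this step: 75.4 kcal/mol at B3LYP/def2-SVP; 75.0 kcal/mol at B3LYP-D3(BJ)/def2-SVP; the move, -0.4 kcal/mol. Eight of ten of the 122 steps of its class computed alike show a move between -0.5 kcal/mol and +1.0 kcal/mol, with a median of +0.3 kcal/mol: this step lies inside that span. A small median move, +0.3 kcal/mol: the allowance is what to mind; for a next step computed alike expect the barrier at B3LYP-D3(BJ)/def2-SVP within 0.8 kcal/mol of its barrier at B3LYP/def2-SVP plus the class's median: of the steps counted, eight of ten or more bear that out. Taken as it is, this step's barrier at B3LYP/def2-SVP misses the one at B3LYP-D3(BJ)/def2-SVP by 0.4 kcal/mol; with the median added it reads 75.7 kcal/mol and misses by 0.7 kcal/mol: within the allowance; on this step the median added makes the miss larger, not smaller. This step is one of the 122 steps counted.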